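`O=c1o[cH:3][c:5](-c2ccccc2)[cH:7][cH:4]1.[CH:1]#[CH:8]>>O=C1O[C@H:3]2[C:5](c3ccccc3)=[CH:7][C@@H:4]1[CH:1]=[CH:8]2`

`O=c1o[cH:3][c:5](-c2ccccc2)[cH:7][cH:4]1.CS[C:8]#[CH:1]>>CS[C:8]1=[CH:1][C@@H:4]2C(=O)O[C@H:3]1[C:5](c1ccccc1)=[CH:7]2`

Taken from left to right as drawn, each of the two reactions is a Diels-Alder reaction of a 2-pyrone with an alkyne.

One change separates the two drawings: the alkyne carbon C8 carries a hydrogen in the hydrogen member and a methylthio group in the methylthio member. Left-hand side of each: a pyrone and the alkyne. The pyrone is a six-membered ring with one ring oxygen and a phenyl group. Going round it from the carbonyl carbon, the ring runs through C4, C7, C5 (which bears the phenyl group), C3 and the ring oxygen. The alkyne is C1-C8.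

Right-hand side of each: a single molecule, a bridged bicyclic lactone. Two bonds form, C4-C1 and C3-C8. They close a carbon ring through C3, C5, C7, C4, C1 and C8, and the ring oxygen and carbonyl carbon now link C3 and C4 as a bridge. No bond breaks. Taking the pyrone in its double-bond form, C5-C3 and C4-C7 drop to single bonds, and C7-C5 rises to a double bond. The triple bond C1-C8 becomes a double bond.

The changed group sits directly on C8, an atom whose bonds change, on each side. On the left-hand side, C8 is one end of the triple bond. On the right-hand side, it is the alkene carbon bonded to C3.

A reaction energy is, for both members, the difference between the separate, relaxed molecules of the two sides, left-hand side subtracted from right-hand side; at neither level is a structure relaxed again: reactants and products stand as optimised at B3LYP-D3(BJ)/def2-SVP; what is compared throughout is the electronic reaction energy in the gas phase; a difference of 1.0 kcal/mol or less is too close to call; above that, the lower reaction energy is the more negative or less positive one.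

Taken at B3LYP-D3(BJ)/def2-SVP, the reaction energy is -40.3 kcal/mol in the hydrogen member's case and -42.3 kcal/mol in the methylthio member's; the two differ by 2.0 kcal/mol, with the methylthio member the lower.

At B3LYP-D3(BJ)/def2-TZVP the hydrogen member shows a reaction energy of -34.1 kcal/mol, the methylthio member one of -35.4 kcal/mol: the methylthio member is lower in reaction energy by 1.3 kcal/mol.

The methylthio member's reaction energy less the hydrogen member's equals the energy of an exchange on paper, in which the methylthio member's reaction runs forwards and the hydrogen member's backwards.

The hydrogen member's reaction energy shifts by +6.2 kcal/mol between B3LYP-D3(BJ)/def2-SVP and B3LYP-D3(BJ)/def2-TZVP; the methylthio member's shifts by +6.9 kcal/mol; that takes the difference from -2.0 kcal/mol to -1.3 kcal/mol: a change of 0.7 kcal/mol.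

For 550 counted pairs from 320 reactions of the class, the median sizes are 7.0 kcal/mol for the shift of a reaction energy and 0.6 kcal/mol for the change of a difference; in eight pairs out of ten the change stays at 1.0 kcal/mol or less; of 430 pairs with a lower member at B3LYP-D3(BJ)/def2-SVP, that member is still the lower at B3LYP-D3(BJ)/def2-TZVP in 391, the other one in none, and the call is too close in 39; this pair was itself counted for the class.

If a pair is a new one of this class, no correction is applied: the difference at B3LYP-D3(BJ)/def2-SVP is taken over at B3LYP-D3(BJ)/def2-TZVP, and eight times out of ten that misses by 1.0 kcal/mol or less; in 391 of the 430 ranked pairs the lower member stays the same; one reaction energy alone shifts by 7.0 kcal/mol in the median, at least double the 0.6 kcal/mol of a difference; the counts compare one setting with the other and give no verdict on either level.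

Carried over unchanged, this pair's difference would be off by 0.7 kcal/mol, within the 1.0 kcal/mol allowed; the methylthio member stays the lower member, at B3LYP-D3(BJ)/def2-SVP and at B3LYP-D3(BJ)/def2-TZVP.

How often such an estimate holds was counted on some computed cases of the class; for further cases it may hold less often.

With the geometries unchanged, a better level, ωB97M-V/def2-TZVP, gives reaction energies of -41.7 kcal/mol for the hydrogen member and -43.4 kcal/mol for the methylthio member.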